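An acetyl group, a methyl group and two cyano groups sit on the reacting atoms of this step: `CC(=O)[C:1]#[N+:8][N-:6]C.N#C/[CH:4]=[CH:5]\C#N>>CC(=O)[C:1]1=[N:8][N:6](C)[C@@H:5](C#N)[C@H:4]1C#N`.

The step drawn here, read from left to right, is a 1,3-dipolar cycloaddition of a nitrile imine to an alkene.

What is each molecule? In `CC(=O)[C:1]#[N+:8][N-:6]C` the reacting atoms make a chain of three, C1, N8 and N6. C1 bears the acetyl group and is joined to N8 by a triple bond. N8 carries the formal positive charge. N6, bonded to N8, carries the formal negative charge and the methyl group. In `N#C/[CH:4]=[CH:5]\C#N` a double bond joins C4 and C5. Each of these two carbons bears one hydrogen and one cyano group, and the double bond is drawn with the two cyano groups cis.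

Which bonds change? Two bonds form, and each joins an end of the chain to an end of the double bond. C1-C4 is a new bond between the carbon that bears the acetyl group and one carbon of the alkene. N6-C5 is a new bond between the nitrogen that bears the methyl group and the other carbon of the alkene. C4-C5 drops to a single bond. C1-N8, drawn triple on the left, is drawn double on the right.

What is new in the product? `CC(=O)[C:1]1=[N:8][N:6](C)[C@@H:5](C#N)[C@H:4]1C#N` holds a ring of five atoms: C1, N8, N6, C5 and C4. The formal charges on N8 and N6 are absent from it. The ring carries the acetyl group on C1, the methyl group on N6, and a hydrogen and a cyano group on each of C4 and C5.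

Electronic energies in the gas phase, barriers from the complex of the two partners; both levels on geometries from B3LYP-D3(BJ)/def2-SVP. At B3LYP-D3(BJ)/def2-SVP the saddle point lies 5.1 kcal/mol below the separated molecules and above the complex to which they first bind, 12.8 kcal/mol below them: the barriers here count from that complex. One caution: in a basis of this size each partner borrows the other's basis functions once the two are close, which lowers the complex and the transition state by a few kcal/mol against the separated molecules (basis-set superposition).

This step's barrier reads 7.7 kcal/mol at B3LYP-D3(BJ)/def2-SVP and 8.5 kcal/mol at B3LYP-D3(BJ)/def2-TZVP, a move by +0.8 kcal/mol. The class's own record, 285 steps computed alike: a median move of +0.7 kcal/mol, eight of ten from +0.1 kcal/mol to +1.5 kcal/mol: this step lies inside that span. Add the class's median to a barrier at B3LYP-D3(BJ)/def2-SVP: in eight of ten or more of these steps the sum lay within 0.8 kcal/mol of the barrier at B3LYP-D3(BJ)/def2-TZVP; on a next step of the class allow for as much. For this step the sum is 8.4 kcal/mol and the barrier at B3LYP-D3(BJ)/def2-TZVP 8.5 kcal/mol: 0.1 kcal/mol apart, within the allowance; without the median added the miss is 0.8 kcal/mol; this step is one of the 285 steps counted.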